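`[O:9]=[C:1]([c:5]1[o:3]cc[cH:4]1)[NH:2][c:6]1c(CN2C(c3c(C2=[O:7])cccc3)=O)cc(Cl)cc1`

Start at the bond C1-N2, the axis that turns in this molecule. `[O:9]=[C:1]([c:5]1[o:3]cc[cH:4]1)[NH:2][c:6]1c(CN2C(c3c(C2=[O:7])cccc3)=O)cc(Cl)cc1` The step is a turn around the bond from carbon to nitrogen in an N-aryl amide. Now read what sits on each end of that axis. C1 carries the carbonyl oxygen O9 and a furan ring, attached through C5, with the ring oxygen O3 bonded to C5. N2 carries H2 and C6 of a benzene ring with a chlorine substituent. The ring atom beside C6 holds a methylene group leading to the nitrogen of a phthalimide, and O7 is one of that imide's carbonyl oxygens. Keep your eye on H2, and on O3 and O7 as its candidates. Energies and geometries rest on OrbMol v2, which is a neural network potential.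

What does the drawing leave open? It gives you sides, angles and energies only when you ask for them. Which group stands beside O9 before and after the turn? In the form it leaves C6 stands on the side of O9, and in the form it reaches H2 does How far does each group swing? The torsion O9-C1-N2-H2 passes from about 170° through 65° at the transition state to about -5° The dihedral angle O9-C1-N2-C6 is about 0° in the form it leaves, -63° in the transition structure and about 170° in the form it reaches And where are they at the top of the climb? At the transition state both groups on N2 lean toward O9, one on each face of the carbonyl plane

What becomes of the axis itself once the turn is under way? At the transition state C1-N2 stands at 1.44 Å; it is 1.36 Å in the form it leaves and 1.37 Å in the form it reaches Does the carbonyl take part? At the saddle point C1-O9 is 1.21 Å; it is 1.22 Å in the form it leaves and 1.22 Å in the form it reaches Does N2 hold its shape? The sum of the three bond angles at N2 is 359° in the form it leaves, about 335° in the transition state and 360° in the form it reaches And the furan, does it leave the carbonyl plane? In the form it leaves the twist about C1-C5 (zero when flat) is about 5°, at the transition state about 0°, in the form it reaches about 5°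

Now follow H2 on its way round. Which oxygen does it leave? The contact H2···O3 is 2.3 Å in the form it leaves, 3.4 Å at the transition state and 3.9 Å in the form it reaches Which one does it meet? H2···O7 goes from 3.0 Å in the form it leaves to 2.1 Å in the transition state and to 2.8 Å in the form it reaches

What does the whole motion cost you? Counting starts at the first minimum, with gas-phase electronic energy, unless noted. You pay a barrier of 14.6 kcal/mol in electronic energy, or a barrier of 15.3 kcal/mol in free energy at 298 K, low modes treated after Grimme. The barrier comes from one initial conformer. And where do you end up? The end lies 2.1 kcal/mol above the start in electronic energy Remember where these figures come from. The potential mimics ωB97M-V with def2-TZVPD. Does free energy tell the same story? The free energy of the step at 298 K comes to 2.6 kcal/mol Stand at the far minimum and you face a barrier of 12.5 kcal/mol in electronic energy for the way back. One last caution for you. Just one of the two ways over the top was calculated.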